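The step runs `C[N:5]1C[CH:7]1[O:9][C:2](N)=O>>C[N:5](C[CH:7]=[O:9])[C:2](N)=O`. This step is classed by the bonds that change in it: a carbon-nitrogen bond forms, a carbon-nitrogen bond breaks, a carbon-oxygen bond breaks and a carbon-oxygen single bond becomes a double bond; the other members are steps that start from one molecule, taken from two public data sets and computed anew, that share this pattern. In the steps of one class the same bonds change and the same ones share an atom; the members have at most 10 non-hydrogen atoms.

N5-C2 has to form, C2-O9 and N5-C7 break, and C7-O9 rises to a double bond. The reactant is an aziridine, a three-membered ring made up of N5, a methylene carbon and C7. N5 carries a methyl group as its third substituent. C7 carries one hydrogen and O9 besides its two ring bonds. O9 is the single-bonded oxygen of a carbamate group and links C7 to C2, which stands outside the ring. C2 carries a carbonyl oxygen and an amino group. N5 and C2 are linked through C7 and O9, and no bond joins them directly. At the saddle point, N5, C2, O9 and C7 form a ring of four reacting atoms. The product is an open-chain urea with an aldehyde at the end of its two-carbon chain. N5 now bears C2, the methyl group and the methylene carbon. C2 now bears N5, the carbonyl oxygen and the amino group. C7 is now the aldehyde carbon, with O9 as its carbonyl oxygen.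

The geometries come from B3LYP-D3(BJ)/def2-SVP; the barriers, electronic energies in the gas phase, count from the minimum at the reactant end of the path. Between B3LYP/def2-SVP and B3LYP-D3(BJ)/def2-SVP this step's barrier moves by -2.1 kcal/mol: from 45.2 kcal/mol to 43.1 kcal/mol. The class's own record, 128 steps computed alike: a median move of -0.9 kcal/mol, eight of ten from -2.0 kcal/mol to -0.4 kcal/mol: this step lies under the lower end of that span. Here the allowance outweighs the class's median move, -0.9 kcal/mol; what carries over to a next step computed alike is the barrier at B3LYP/def2-SVP plus the class's median, with an allowance of 1.1 kcal/mol, as an estimate of the barrier at B3LYP-D3(BJ)/def2-SVP: of the steps counted, eight of ten or more bear that out. If nothing is added, this step's barrier at B3LYP/def2-SVP is 2.1 kcal/mol off the one at B3LYP-D3(BJ)/def2-SVP; the class's median added gives a sum of 44.3 kcal/mol, 1.2 kcal/mol away: outside the allowance. The 128 steps counted include this step.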